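Two methyl groups sit on the boron, and a cyclopropyl group sits on the carbon across the oxygen, in the step as drawn: `C[BH-:9](C)[O+:2]=[CH:8]C1CC1>>C[B:9](C)[O:2][CH2:8]C1CC1`. As drawn, from left to right, this step is a hydride shift from boron to carbon in the Lewis adduct of a borane and a carbonyl compound. The molecule on the left, `C[BH-:9](C)[O+:2]=[CH:8]C1CC1`, is the adduct of dimethylborane and cyclopropanecarbaldehyde, joined through the bond between B9 and O2. It carries two formal charges, minus on B9 and plus on O2. Its carbonyl carbon C8 is double-bonded to O2 and bears one hydrogen, while the hydrogen H9 is bonded to B9. The molecule on the right, `C[B:9](C)[O:2][CH2:8]C1CC1`, is a neutral boron alkoxide, in which O2 joins B9 to a cyclopropylmethyl group whose carbon C8 bears two hydrogens. The new bond on the product side is H9-C8, and the bond that is gone is B9-H9. C8-O2 drops to a single bond. B9 has three bonds in place of four, and neither B9 nor O2 carries a formal charge on this side. Throughout this class one molecule becomes another; the level is B3LYP-D3(BJ)/def2-SVP in the gas phase, for geometries and harmonic frequencies too; for both reaction energies the reactant side's energy is taken off the product side's: a difference between the reactant and the product, each at its lowest located minimum; each species counts as an ideal gas at 1 atm, 298.15 K. For this step the calculation gives a reaction energy of -40.3 kcal/mol in electronic energy and of -38.2 kcal/mol in free energy: its correction is +2.1 kcal/mol. The entropy term alone comes to +0.1 kcal/mol: as many molecules leave as entered, and what changes is mostly vibration; beside the entropy term stands +2.0 kcal/mol of zero-point energy and thermal enthalpy. Whatever the class, over 14,077 computed steps in which one molecule becomes another, the largest with 26 non-hydrogen atoms, the median of the corrections is 0.0 kcal/mol and four in five fall between -1.7 kcal/mol and +2.8 kcal/mol; where no class is known, nothing is added to the electronic reaction energy; keep a margin of 2.8 kcal/mol. In this class by itself 253 steps are counted: a median correction of +2.8 kcal/mol, with four in five from +1.7 kcal/mol to +3.7 kcal/mol; this step's own correction lies inside that range. The reaction energy in free energy of a further step of this class is estimated by its electronic reaction energy plus 2.8 kcal/mol, the margin being 1.1 kcal/mol, that range's farthest reach from its median; such a margin covers the correction alone and says nothing of how accurate either reaction energy is. Here the rule by the count of molecules leaves -40.3 kcal/mol as it stands, and the calculation gives -38.2 kcal/mol: a gap of 2.1 kcal/mol, inside that rule's margin of 2.8 kcal/mol. Worked with the class's median, -40.3 kcal/mol plus 2.8 kcal/mol comes to -37.5 kcal/mol, 0.7 kcal/mol from the computed -38.2 kcal/mol, inside the class's margin of 1.1 kcal/mol; of the two the class's rule lands nearer.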